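The trimethylsilyl member: `O=[C:1]=[CH2:7].C[Si](C)(C)[C:9]#[CH:5]>>C[Si](C)(C)[C:9]1=[CH:5][CH2:7][C:1]1=O`. The cyano member: `O=[C:1]=[CH2:7].N#C[C:9]#[CH:5]>>N#C[C:9]1=[CH:5][CH2:7][C:1]1=O`.

The two reactions drawn here belong to one class: read from left to right, each is a [2+2] cycloaddition of a ketene with an alkyne to a cyclobutenone.

Both reactions start from the same ketene, `[CH2:7]=[C:1]=O`, in which the central carbon C1 carries the oxygen and is double-bonded to the methylene carbon C7. Both use a terminal alkyne whose triple bond C9-C5 has hydrogen on C5. Two bonds form in each reaction, C7-C5 and C1-C9, and none is drawn as breaking. C7-C1 drops to a single bond, and C9-C5, triple in the alkyne, is drawn double in the product. The one group that is changed sits on C9, an atom that takes a new bond: in the trimethylsilyl member it is a trimethylsilyl group, joined through silicon; in the cyano member it is a cyano group, joined through carbon. Each product is a cyclobutenone. Its ring runs through C1, C7, C5 and C9, with the carbonyl at C1.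

Both kinds of energy are asked on one set of geometries, optimised at B3LYP-D3(BJ)/def2-SVP, with the harmonic frequencies from there; the two barriers have one kind of zero: the separated molecules; at 1.0 kcal/mol or less a gap counts as too close to call; the barriers are told at B3LYP-D3(BJ)/def2-SVP, in the gas phase, all of them; the free energies are for 298.15 K, each molecule taken as an ideal gas at 1 atm; the free energy, unlike the electronic energy, counts that two separate molecules give up free motion to reach one saddle point.

For the trimethylsilyl member the barrier in electronic energy is 23.5 kcal/mol, for the cyano member it is 30.6 kcal/mol: the trimethylsilyl member has the lower one, by 7.1 kcal/mol.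

The trimethylsilyl member's barrier stands at 36.1 kcal/mol and the cyano member's at 41.3 kcal/mol in free energy; between the two lies a gap of 5.2 kcal/mol, the trimethylsilyl member being the lower.

From electronic energy to free energy the trimethylsilyl member's barrier moves by +12.6 kcal/mol and the cyano member's by +10.7 kcal/mol; the gap between the two, counted as the cyano member's barrier less the trimethylsilyl member's, changes from +7.1 kcal/mol to +5.2 kcal/mol, by 1.9 kcal/mol.

Over 60 counted pairs, made of 53 reactions of this class, the median size of a barrier's move is 11.6 kcal/mol, that of a gap's move 0.9 kcal/mol; 1.9 kcal/mol or less holds for eight of ten gaps; of the 50 pairs whose gap is called in electronic energy, the order is kept in free energy by 44, turned round by none and too close to call for 6; this pair is among those counted.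

If a further pair of this class is in question, the gap in electronic energy carries over to free energy as it is, within 1.9 kcal/mol in eight cases of ten; a single barrier is another matter: its median move, 11.6 kcal/mol, is at least twice the gap's, 0.9 kcal/mol; these numbers are on the change of the kind of energy alone, not on how true the harmonic treatment is.

For this pair the gap's move is 1.9 kcal/mol: within the 1.9 kcal/mol of eight in ten; and the order stands: the lower barrier is the trimethylsilyl member's in electronic energy and in free energy.

How often such an estimate holds was counted on some computed cases of the class; for further cases it may hold less often.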